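Start with the bonds in `C/[N:1]=[CH:7]/[N-:9][N+:5]#[C:2]c1cccc(Cl)c1>>C[n:1]1[cH:7][n:9][n:5][c:2]1-c1cccc(Cl)c1`: C2-N1 has to form, and the drawing breaks none. As drawn, from left to right, this step is a ring closure of an N-imidoyl nitrile imine to a 4H-1,2,4-triazole.

What sits on the reacting atoms? You see C2 carrying the chlorophenyl group and triply bonded to N5, which bears the formal plus charge. N1 carries the methyl group and is doubly bonded to C7. N9, with the formal minus charge, links C7 to N5. The product has a five-membered ring made of N1, C7, N9, N5 and C2.

What happens to the remaining bonds of that ring? Take a Kekulé drawing of the product: C7-N1 drops to a single bond, N9-C7 rises to a double bond, and C2-N5 drops to a double bond.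

Now the open questions. How far has C2-N1 come at the saddle point? Do the three shifting bonds keep pace with it? Does charge move between C2 and N1? How high is the climb, and where does the step end?

Take the geometry. The calculation locates a saddle point with a single imaginary frequency of 192i cm-1. You are looking at C2-N1 at 2.46 Å at the transition state, and the finished ring has C2-N1 at 1.38 Å at the product end of the path.

How far is that in terms of bonding? The bond orders are of Wiberg's kind, in the IAO basis and the charges are IAO charges, at B3LYP-D3(BJ)/def2-SVP. The optimised structure shows C2-N1 with a bond order of 0.19 at the transition state, and C2-N1 has covered 12% of the way to its product bond order. Around the ring you find N9-C7 with a bond order of 1.19, C7-N1 with a bond order of 1.74 and C2-N5 with a bond order of 2.20.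

What about charge? The starting structure has 0.09 e on C2 at the reactant end of the path and -0.35 e on N1. Next to these stand 0.15 e on C2 at the transition state and -0.33 e on N1.

Where does that place the saddle point on the path? This is an early transition state, and the path has a single stage.

Now for the energy. What follows is electronic energy with zero-point energy at ωB97M-V/def2-TZVP on geometries from B3LYP-D3(BJ)/def2-SVP in the gas phase, with each barrier counted from the minimum at the reactant end of the path, wherever nothing else is named. The climb comes out as a barrier of 4.2 kcal/mol in electronic energy with zero-point energy above the minimum at the reactant end of the path at ωB97M-V/def2-TZVP//B3LYP-D3(BJ)/def2-SVP in the gas phase. And where does the step end? It ends with a -58.7 kcal/mol reaction energy in electronic energy with zero-point energy between the minima at the two ends of the path at ωB97M-V/def2-TZVP//B3LYP-D3(BJ)/def2-SVP in the gas phase.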